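The bonds that change can be read off the drawn reaction, `[N:5]1([C@H]2CCCC[C@H]2[C@H](C)CC1)CCCNC(=O)c1c(O)ccc(c1)C.[Cl:8][CH2:2]C(NC)=O>>CNC(=O)[CH2:2][N@+:5]1(CCCNC(=O)c2cc(C)ccc2O)CC[C@@H](C)[C@@H]2CCCC[C@@H]21.[Cl-:8]`: N5-C2 forms and C2-Cl8 breaks. The step is an SN2 attack on an alkyl halide by a tertiary amine.

What sits around N5? The substrate carries two fused six-membered rings. N5 stands in one of them and is bonded to three carbons: two ring carbons, one of them a fusion carbon, and the nearest carbon of a chain of three methylene groups. That chain runs to an amide nitrogen. The amide carbonyl stands on a benzene ring, beside a hydroxyl group and with a methyl group further round. None of these atoms appears among the bonds that change.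

What sits around C2? In the chloroacetamide, C2 is a methylene group between Cl8 and the carbonyl carbon of an amide. In the products, N5 bears a fourth carbon and a formal positive charge, and Cl8 stands alone as chloride.

Do N5, C2 and Cl8 lie close to one line at the saddle point? The three atoms make an angle N5-C2-Cl8 of 163° in the transition structure.

How long are the two changing bonds in that structure? The optimised geometry has 2.12 Å for N5-C2 and 2.28 Å for C2-Cl8 at the saddle. Beside these stand C2-Cl8 measuring 1.79 Å at the reactant end and N5-C2 measuring 1.50 Å at the path's product end.

Lengths of two different bonds are one measure, and electron sharing is another. A word on terms: GFN2-xTB supplied both the charges and the Wiberg bond orders. What do the two bonds share at the saddle point? The calculation finds an N5-C2 bond order of 0.34 at the saddle point and a C2-Cl8 bond order of 0.53.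

Which partner gives electrons to the other? The substrate has given up charge at the transition state, and the chloroacetamide has taken up charge at the saddle point.

How high, then, is this step? The scale is gas-phase free energy (298 K and 1 atm, low modes after Grimme), from the complex of both partners, where nothing else is named. A neural network potential named OrbMol v2 gave the coordinates and energies. The calculation gives the step a barrier of 32.1 kcal/mol. A single starting conformer lies behind the barrier. The potential aims to copy ωB97M-V in def2-TZVPD.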